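What changes in this step, atom by atom?

Start from the drawing, with the groups at the reacting atoms: `C/[CH:8]=[C:5](\C#N)[O:1][B:4](C)C.C[CH:3]=[O:9]>>C[C@H:8]([C:5](C#N)=[O:1])[C@@H:3](C)[O:9][B:4](C)C`.

The step drawn here, read from left to right, is an aldol addition of a boron enolate to an aldehyde over a ring of six in which boron passes from the enolate's oxygen to the aldehyde's.

On the left stand two molecules. The enolate carries a methyl group and a hydrogen on C8, which is double-bonded to C5. C5 bears the cyano group and O1, and O1 is bonded to B4, a boron with two methyl groups. The partner is acetaldehyde: C3 bears a methyl group and a hydrogen and is double-bonded to O9.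

On the right stands one molecule. In it, C8 bears a methyl group, a hydrogen, C5 and C3. C5 is a carbonyl carbon, with O1 as its oxygen and the cyano group as its substituent beside C8. C3 bears a methyl group, a hydrogen and O9, and O9 is bonded to B4, which carries the two methyl groups.

Two bonds are new, C8-C3 and B4-O9, and one bond is gone, O1-B4. C8-C5 drops to a single bond, O9-C3 drops to a single bond, and C5-O1 rises to a double bond. C8 and C3 are both stereocentres in the product as drawn, each with its configuration specified.

All energies are electronic energies in the gas phase; a reaction energy is the difference between the separate, relaxed molecules of the two sides; both levels are run on one set of geometries, from B3LYP-D3(BJ)/def2-SVP. This step's reaction energy is -14.2 kcal/mol at B3LYP/def2-SVP and -22.0 kcal/mol at B3LYP-D3(BJ)/def2-SVP: a shift of -7.8 kcal/mol. Within the class, over 54 counted steps, shifts run from -7.0 kcal/mol to -2.9 kcal/mol in eight cases of ten, with a median of -5.6 kcal/mol; this step, one of those counted, lies under that span. For a further step in this class, the reaction energy at B3LYP-D3(BJ)/def2-SVP is estimated as the one at B3LYP/def2-SVP less 5.6 kcal/mol, allowing 2.7 kcal/mol (how far the span above reaches from its median); what the margin covers is the shift's spread among the counted steps, not the error of either level. On this step: -14.2 kcal/mol less 5.6 kcal/mol gives -19.8 kcal/mol; the value computed at B3LYP-D3(BJ)/def2-SVP is -22.0 kcal/mol; the difference, 2.2 kcal/mol, is inside the margin; a step beyond the span's end nearer the median can still lie inside the margin, which is the span's longer side.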